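I take the drawn step, `C[Si](C)(C)C[C:6]1=[CH:7][C@@H:9](C)[C:4](=[O:8])[CH2:5]1>>C[Si](C)(C)C[C:6](/[CH:7]=[CH:9]/C)=[CH2:5].[C-:4]#[O+:8]`, and name its bonds straight away: C9-C4 breaks and C5-C4 breaks. No new bond joins two atoms that were apart. C4 sits in the five-membered ring between C9 and C5, and it carries O8. With both ring bonds gone, C4 leaves with O8 as carbon monoxide. I write down the rest. C9-C7 rises to a double bond. C6-C5 rises to a double bond. C7-C6 drops to a single bond. C4-O8 rises to a triple bond. The methyl group stays on C9, and the trimethylsilylmethyl group stays on C6. The step drawn here, read from left to right, is a cheletropic loss of carbon monoxide from a cyclic ketone to a diene.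

I am done with the bonds. The energy is still open. How high is the barrier? How far does that number differ from one level to the next? What does each level give for the two sides of the reaction?

The saddle point and the minima on both sides were optimised at B3LYP-D3(BJ)/def2-SVP, and every other level here is a single point on those geometries. Barriers are counted from the reactant at its lowest located minimum; unless something else is named they are given in electronic energy, in the gas phase, at B3LYP-D3(BJ)/def2-SVP. I start from the geometry's own level, where the calculation has a 50.6 kcal/mol barrier in electronic energy above the reactant at its lowest located minimum at B3LYP-D3(BJ)/def2-SVP in the gas phase.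

Now I keep the functional and change the basis set. On those geometries I now have a 47.8 kcal/mol barrier in electronic energy above the reactant at its lowest located minimum at B3LYP-D3(BJ)/def2-TZVP//B3LYP-D3(BJ)/def2-SVP in the gas phase. Next I return to the basis set of the geometry and change the functional. On the same geometries I now write down a 58.0 kcal/mol barrier in electronic energy above the reactant at its lowest located minimum at PBE0-D3(BJ)/def2-SVP//B3LYP-D3(BJ)/def2-SVP in the gas phase. Last comes a third functional, on the basis set of the second level. Again on those geometries, I arrive at a 54.5 kcal/mol barrier in electronic energy above the reactant at its lowest located minimum at ωB97M-V/def2-TZVP//B3LYP-D3(BJ)/def2-SVP in the gas phase.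

Now the two sides of the reaction, with carbon monoxide and the diene apart. I begin with a reaction energy in electronic energy between the separate, relaxed molecules of the two sides at B3LYP-D3(BJ)/def2-SVP in the gas phase that comes to 28.3 kcal/mol. Next I note a reaction energy in electronic energy between the separate, relaxed molecules of the two sides at B3LYP-D3(BJ)/def2-TZVP//B3LYP-D3(BJ)/def2-SVP in the gas phase that comes to 21.9 kcal/mol. The third entry is a reaction energy in electronic energy between the separate, relaxed molecules of the two sides at PBE0-D3(BJ)/def2-SVP//B3LYP-D3(BJ)/def2-SVP in the gas phase that comes to 38.8 kcal/mol. The fourth is a reaction energy in electronic energy between the separate, relaxed molecules of the two sides at ωB97M-V/def2-TZVP//B3LYP-D3(BJ)/def2-SVP in the gas phase that comes to 24.2 kcal/mol.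

I return to the barrier and take the shifts against the geometry's own level, in the same order. In electronic energy in the gas phase, the change from B3LYP-D3(BJ)/def2-SVP to B3LYP-D3(BJ)/def2-TZVP//B3LYP-D3(BJ)/def2-SVP lowers the barrier, counted from the reactant at its lowest located minimum, by 2.9 kcal/mol. In electronic energy in the gas phase, the change from B3LYP-D3(BJ)/def2-SVP to PBE0-D3(BJ)/def2-SVP//B3LYP-D3(BJ)/def2-SVP raises the barrier, counted from the reactant at its lowest located minimum, by 7.3 kcal/mol. In electronic energy in the gas phase, the change from B3LYP-D3(BJ)/def2-SVP to ωB97M-V/def2-TZVP//B3LYP-D3(BJ)/def2-SVP raises the barrier, counted from the reactant at its lowest located minimum, by 3.8 kcal/mol.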